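Which bonds have to be made and broken in `C/[N:1]=[C:8](\C)[CH-:6][N+:4]#[C:7]C(F)(F)F>>C[n:1]1[c:8](C)[cH:6][n:4][c:7]1C(F)(F)F`?

As drawn, from left to right, this step is a ring closure of a C-imidoyl nitrile ylide to an imidazole.

One bond forms, C7-N1, and none breaks.

What stands at the two ends of the new bond? In the reactant, N1 carries a methyl group and is double-bonded to C8. C7 carries the trifluoromethyl group and is triple-bonded to N4, which bears the formal positive charge.

What links these two ends? The chain from N1 to C7 runs through C8, C6 and N4. C8 carries a methyl group of its own, and C6 carries one hydrogen and the formal negative charge.

How do the other bonds change in the product? Drawn with alternating bonds, the product has a five-membered ring of N1, C8, C6, N4 and C7, and it has no formal charges. C6-C8 rises to a double bond. C8-N1 drops to a single bond. C7-N4 goes from a triple to a double bond. N1 now has three carbon neighbours: its methyl group, C8 and C7.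

Every barrier here is an electronic energy at B3LYP-D3(BJ)/def2-SVP; every barrier is taken from the reactant at its lowest located minimum; a solvent model enters by single points alone, on the geometries optimised in the gas phase. This step has a barrier of 3.0 kcal/mol in the gas phase and one of 3.2 kcal/mol in a conductor-like polarizable continuum model of toluene; the shift with the change of medium is +0.2 kcal/mol. Across the 64 steps counted in this class, this change of medium moves the barrier by +0.5 kcal/mol in the median; +0.2 kcal/mol to +0.8 kcal/mol covers eight of ten steps; this step, itself counted, lies at the lower edge of that span. For a further step that belongs to this class, the barrier in the conductor-like model of toluene is estimated as the one in the gas phase plus 0.5 kcal/mol; that estimate has a margin of 0.3 kcal/mol, the farthest that the span runs from its median; the margin is on the shift alone, not on how true the continuum model is; more than half of the median shift is margin here (0.3 kcal/mol of 0.5 kcal/mol): the direction carries to a further step, the size much less so. With this step's own numbers the rule reads 3.0 kcal/mol plus 0.5 kcal/mol, or 3.5 kcal/mol; computed in the conductor-like model of toluene, the barrier is 3.2 kcal/mol, a distance of 0.3 kcal/mol, inside the margin; the barrier in the gas phase, left as it is, lies 0.2 kcal/mol from the value computed in the conductor-like model of toluene: nearer than the rule's estimate.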